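How high is the barrier of the step `c1ccc([C:2]2=[CH:4]C[CH:9]=[CH:7]2)cc1.FC(F)[CH:5]=[O:1]>>FC(F)[C@@H:5]1[C@@H:9]2C[C@@H:4]([C:2](c3ccccc3)=[CH:7]2)[O:1]1`, and by how much does that number differ from one level of theory to the next?

The five-membered ring carries a phenyl group on C2, an inner carbon of the diene, and C2 is bonded directly to the diene terminus C4. The other terminus, C9, bears a hydrogen and is bonded to C7, and a methylene group links C4 and C9. In the partner, the carbonyl carbon C5 carries a hydrogen and a difluoromethyl group, and O1 is its oxygen. Two bonds form. C9-C5 forms between a diene terminus and the carbonyl carbon, and C4-O1 forms at the terminus beside the phenyl-bearing carbon. C5-O1 drops to a single bond, as do C9-C7 and C2-C4, while C7-C2 rises to a double bond, so the phenyl group ends up on an alkene carbon of the bicyclic product.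

The step drawn here, read from left to right, is a hetero-Diels-Alder reaction of a diene with a heterodienophile.

At the saddle point the reacting atoms form a ring of six atoms, and this saddle point is the exo one. It and the minima on both sides were optimised at B3LYP-D3(BJ)/def2-SVP in the gas phase, and every other level here is a single point on those geometries. Two questions stay open. What barrier does each level give? And how far does each value lie from the one at the geometry's own level?

Unless something else is named, barriers are counted from the separated molecules and given in electronic energy, in the gas phase, at B3LYP-D3(BJ)/def2-SVP. The calculation arrives at a barrier that comes to 10.2 kcal/mol above the separated molecules, in electronic energy at B3LYP-D3(BJ)/def2-SVP in the gas phase. The first single point yields a barrier that comes to 11.0 kcal/mol above the separated molecules, in electronic energy at M06-2X/6-31G(d)//B3LYP-D3(BJ)/def2-SVP in the gas phase. Two single points with one shared basis set remain. One of them gives a barrier that comes to 14.3 kcal/mol above the separated molecules, in electronic energy at ωB97M-V/def2-TZVP//B3LYP-D3(BJ)/def2-SVP in the gas phase. The other comes out at a barrier that comes to 16.6 kcal/mol above the separated molecules, in electronic energy at ωB97X-D/def2-TZVP//B3LYP-D3(BJ)/def2-SVP in the gas phase.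

Now the reaction energies. For the whole step, the geometry's own level has a -19.1 kcal/mol reaction energy between the separate, relaxed molecules of the two sides, in electronic energy at B3LYP-D3(BJ)/def2-SVP in the gas phase. Taking the single points in the same sequence, the calculation has a -26.1 kcal/mol reaction energy between the separate, relaxed molecules of the two sides, in electronic energy at M06-2X/6-31G(d)//B3LYP-D3(BJ)/def2-SVP in the gas phase. Next stands a -19.9 kcal/mol reaction energy between the separate, relaxed molecules of the two sides, in electronic energy at ωB97M-V/def2-TZVP//B3LYP-D3(BJ)/def2-SVP in the gas phase. The remaining single point brings a -16.9 kcal/mol reaction energy between the separate, relaxed molecules of the two sides, in electronic energy at ωB97X-D/def2-TZVP//B3LYP-D3(BJ)/def2-SVP in the gas phase.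

Now the shifts of the barrier, taken in the same sequence of levels. Beginning with the first single point, set against B3LYP-D3(BJ)/def2-SVP, M06-2X/6-31G(d)//B3LYP-D3(BJ)/def2-SVP moves the barrier, counted from the separated molecules, by 0.8 kcal/mol: the two values count as about the same; both barriers are in electronic energy in the gas phase. For the next one, set against B3LYP-D3(BJ)/def2-SVP, ωB97M-V/def2-TZVP//B3LYP-D3(BJ)/def2-SVP raises the barrier, counted from the separated molecules, by 4.1 kcal/mol; both barriers are in electronic energy in the gas phase. For the remaining one, set against B3LYP-D3(BJ)/def2-SVP, ωB97X-D/def2-TZVP//B3LYP-D3(BJ)/def2-SVP raises the barrier, counted from the separated molecules, by 6.4 kcal/mol; both barriers are in electronic energy in the gas phase.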